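Which bonds have to be made and broken when `c1cc([C:4]2=[CH:1][CH2:8][CH2:3]2)co1>>c1cc([C:4]([CH:1]=[CH2:8])=[CH2:3])co1` runs from left to right?

As drawn, from left to right, this step is an electrocyclic ring opening of a cyclobutene.

Start with C3-C8, the one bond that breaks. It is a single bond between two ring carbons, and each of these carbons bears two hydrogens. The drawing shows no connection between atoms that were apart in the reactant, so every other change is a change of bond order, and all of these fall on the three remaining ring bonds. C3-C4 rises to a double bond. C1-C8 rises to a double bond. C4-C1 drops to a single bond.

Now look at what carries those bonds. The reactant `[CH:1]1=[C:4](c2ccoc2)[CH2:3][CH2:8]1` has a four-membered carbon ring, closed by C4, C1, C8 and C3 in that sequence around the ring, and its one ring double bond lies between C4 and C1. C4 bears no hydrogen; its bond outside the ring goes to a furan ring. C1 bears one hydrogen. C8 and C3 are the two methylene carbons of the ring. The furan is a five-membered ring of four carbons and one oxygen, and the furan carbon bonded to C4 is one atom removed from that oxygen. The furan ring is drawn identically on both sides of the arrow, and none of its bonds stands among the changes.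

The product `[CH2:8]=[CH:1][C:4](=[CH2:3])c1ccoc1` is a diene, an open chain running C3, C4, C1, C8, with two methylene ends: C3 and C8 each bear two hydrogens, C1 bears one, and C4 bears the furan ring.

B3LYP-D3(BJ)/def2-SVP, gas phase, for energies, geometries and harmonic frequencies alike; in this class one molecule passes through the saddle point, and both barriers count from the reactant at its lowest located minimum.

Added here is the change in zero-point energy, the energy that a molecule's vibrations keep even at absolute zero.

36.1 kcal/mol in electronic energy, 34.3 kcal/mol with zero-point energy: a correction of -1.8 kcal/mol.

In the 208 reactions counted for this class the median correction is -1.8 kcal/mol, four in five from -2.1 kcal/mol to -1.6 kcal/mol.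

For a further reaction of the class: its electronic barrier less 1.8 kcal/mol, margin 0.3 kcal/mol: enough in at least four of five counted reactions.

Here: 36.1 kcal/mol less 1.8 kcal/mol leaves 34.3 kcal/mol, against 34.3 kcal/mol computed: 0.0 kcal/mol apart, inside the margin.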